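How high is the barrier when a cobalt hydride passes its hydrogen to an alkene that it already holds? The step under discussion is this one: `[CoH:5]<-1(<-[C-]#[O+])(<-[CH:1](CO[C@]2(c3c(NC(=O)O2)ccc(c3)Cl)C(F)(F)F)=[CH2:4]1)(<-[C-]#[O+])<-[C-:3]#[O+]>>[Co:5]([C@@H:1](CO[C@@]1(C(F)(F)F)c2cc(ccc2NC(=O)O1)Cl)[CH3:4])(<-[C-:3]#[O+])(<-[C-]#[O+])<-[C-]#[O+]`. What happens here is a hydride shift from cobalt to the end carbon of a bound alkene. The ligands of Co5 at the start include three carbon monoxide ligands, and the metal also holds the hydride H5 and, side-on, the alkene C1-C4. C1 carries a methylene ether leading to a chlorinated benzoxazinone ring, which also bears a trifluoromethyl group. C4-H5 forms while Co5-H5 and Co5-C4 turn into an agostic contact. The source of both energies and geometries is a neural network potential, OrbMol v2; OrbMol v2 was fitted to ωB97M-V/def2-TZVPD, and a small network taught at that level on similar steps corrected geometries and energies alike. At the start the alkene lies across the line from Co5 to H5, so its turn is part of the climb. At the start C3 stands opposite H5 on Co5, and at the end it stands beside H5.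

The forecaster saw the structures, the type of step, the method and a remark on the start, but no number. The forecaster read the metal as a trigonal bipyramid and judged that back-donation from the electron-rich cobalt held the alkene in its starting orientation. It reasoned that turning the alkene gave up back-bonding and carried much of the cost, while the hydride transfer itself was intrinsically easy, the spherical orbital of hydrogen bonding well in several directions at once. It expected the mildly electron-withdrawing methylene on C1 to tighten the hold on the alkene and add a little to the turning cost, and it expected the heterocycle to press towards the carbonyls as C1 settled onto Co5. It judged that the carbonyls kept the metal electron-poor enough for ready migration and that C3 weakened Co5-H5 from the outset. The forecaster therefore expected a modest barrier and an early to intermediate saddle point of strongly agostic character, with Co5-H5 stretching little and C4-H5 remaining long while much of the bond between hydrogen and metal survived.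

Energies are gas-phase electronic energy, counted from the starting minimum. The hydride shift demands a climb of 8.8 kcal/mol to the saddle point. One initial conformer stands behind the barrier. The end minus the start is -0.4 kcal/mol, too little to call one the lower. Electronic energies include no zero-point energy, and a hydrogen moves in this step. All three points were calculated as singlets. No other reactive group of the molecule was tested; forms with the ligands rearranged were not examined.

The contacts of the migrating hydrogen come first. Co5-H5 goes from 1.47 Å in the starting form to 1.49 Å at the top of the barrier and to 1.74 Å in the final form. C4-H5 goes from 1.68 Å at the top of the barrier to 1.17 Å in the final form. The angle Co5-H5-C4 is 84° at the top of the barrier, and the angle C1-Co5-H5 is 90° at the top of the barrier. The alkene carbons and the remaining carbonyl tell the rest of the story. Co5-C4 is 2.07 Å in the starting form, 2.12 Å at the top of the barrier and 2.20 Å in the final form. The drawing omits it, but at the end H5 and C4 are still held by Co5, an agostic contact. In the starting form C1-C4 is 1.39 Å, at the top of the barrier 1.40 Å, in the final form 1.50 Å. Co5-C1 passes from 2.08 Å at the top of the barrier to 1.96 Å in the final form. Co5-C3 is 1.84 Å in the starting form, 1.78 Å at the top of the barrier and 1.77 Å in the final form.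

The verdicts on the forecast remain. On the barrier the forecaster gave 11.0 kcal/mol, which is 2.2 kcal/mol too high. For Co5-H5 at the saddle the guess came to 1.55 Å, 0.06 Å too long, and the guess for C4-H5 in the transition structure, 1.65 Å, proved 0.03 Å too short. Which carbon ends on cobalt was set by the drawing and not found by the calculation.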